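`NC(=O)[C:6](CCC/[CH:7]=[CH:9]/[CH:3]=[CH2:4])=[CH2:8]`

Take nothing on trust; start from the drawing. C6 bears the amide group and a double bond to the methylene end C8. A chain of three methylene groups runs from C6 to C7, and C7 opens the conjugated run C7, C9, C3, C4, which stops at a methylene end on C4. The step as drawn is `NC(=O)[C:6](CCC/[CH:7]=[CH:9]/[CH:3]=[CH2:4])=[CH2:8]>>NC(=O)[C@@:6]12CCC[C@H:7]1[CH:9]=[CH:3][CH2:4][CH2:8]2`. The step drawn here, read from left to right, is an intramolecular Diels-Alder reaction. Two new bonds close, C4-C8 and C7-C6. C3-C9 rises to a double bond. Each of C4-C3, C9-C7 and C8-C6 drops to a single bond. On the drawing, the product holds a five-membered ring fused to a six-membered ring.

What should one expect from these structures? The forecaster expected one saddle point with both bonds partly made and no intermediate. The path should then run in one stage. The forecaster reasoned that C4 would reach for C8, the carbon remote from the carbonyl. C4-C8 should therefore change before C7-C6, which would join two substituted carbons and close the five-membered ring. The forecaster thought the amide group would lower the barrier, but the trans fusion would twist the approach of the diene. The transition state should lie central between reactant and product.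

Now test all of that. What follows is electronic energy at B3LYP-D3(BJ)/def2-SVP in the gas phase, with each barrier counted from the minimum at the reactant end of the path, wherever nothing else is named. Bond orders are Wiberg bond orders in the IAO basis.

What do C4-C8 and C7-C6 measure at a point near the start of the stretch? 4% into the stretch of the path in which the bonds change, the electronic energy at B3LYP-D3(BJ)/def2-SVP in the gas phase stands at 10.3 kcal/mol above the minimum at the reactant end of the path; C4-C8 is 2.73 Å long (bond order 0.07), C7-C6 is 2.64 Å long (0.06).

Where does the transition state lie? The transition state lies at 45% of the stretch of the path in which the bonds change.

How far have C4-C8 and C7-C6 moved by then, on the measure of bond order? The blind forecast that the transition state would be central does not hold: the two forming bonds have made 35% of their change in bond order at the transition state, on average: by that measure (under 40% early, over 60% late) it is early; where it lies on the way, in per cent of the stretch, is another measure.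

The atoms to watch at that saddle point stay C4, C8, C7 and C6: 45% into the stretch of the path in which the bonds change, the electronic energy at B3LYP-D3(BJ)/def2-SVP in the gas phase stands at 18.8 kcal/mol above the minimum at the reactant end of the path; C4-C8 is 2.22 Å long (bond order 0.40), C7-C6 is 2.29 Å long (0.28). The path goes on beyond the point at 45% of that stretch: the energy there is still 44.9 kcal/mol above the minimum at the product end of the path. The reaction shows a -26.1 kcal/mol reaction energy in electronic energy between the minima at the two ends of the path at B3LYP-D3(BJ)/def2-SVP in the gas phase.

How high is the climb to the saddle point? The climb comes out as a 22.9 kcal/mol barrier in electronic energy above the minimum at the reactant end of the path at ωB97M-V/def2-TZVP//B3LYP-D3(BJ)/def2-SVP in the gas phase. Beside it stands an 18.8 kcal/mol barrier in electronic energy above the minimum at the reactant end of the path at B3LYP-D3(BJ)/def2-SVP in the gas phase. The blind forecast of 22.0 kcal/mol for the barrier in electronic energy above the minimum at the reactant end of the path at B3LYP-D3(BJ)/def2-SVP in the gas phase was 3.2 kcal/mol too high.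

Do C4-C8 and C7-C6 change together or one after the other? C4-C8 reaches half of its change at 51% of the stretch of the path in which the bonds change, and C7-C6 reaches half of its change at 60% of that stretch. The blind forecast that C4-C8 would change before C7-C6 along the path has the numbers leaning for it: they put C4-C8 ahead, though not by enough on every measure for a firm call.

And the number of stages? The forecast that the path would run in one stage holds: the path runs in one stage.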